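The bond to be broken in `N#Cc1cccc([C@H:5]2[CH2:7][CH:9]=[N:8]2)c1>>N#Cc1cccc(/[CH:5]=[N:8]\[CH:9]=[CH2:7])c1` is C7-C5. No bond has to be made between atoms that are unbonded in the reactant. The step drawn here, read from left to right, is a four-electron ring opening of a 1-azetine. The reactant `N#Cc1cccc([C@H:5]2[CH2:7][CH:9]=[N:8]2)c1` is a neutral molecule built on a four-membered ring of three carbons and one nitrogen. Going round that ring, C5 is bonded to C7, C7 to C9, C9 to N8, and N8 back to C5. C5 is a saturated carbon: it carries one hydrogen and a benzene ring, and it is the one stereocentre drawn in the molecule. C7 is a methylene carbon lying between C5 and C9. C9 carries one hydrogen and is joined to N8 by the only double bond of the four-membered ring. N8 carries no hydrogen and is tied to C5 by a single bond. The benzene ring bears a cyano group meta to C5, and neither that group nor the bonds of the benzene ring stand among the bonds that change.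

C7-C5 breaks, and this is the one ring bond that is lost. The other three changes all lie in bonds already present. C7-C9 rises to a double bond, N8-C5 rises to a double bond, and C9-N8 drops to a single bond. Every labelled atom keeps its hydrogens, and neither side carries a formal charge. The product `[CH2:7]=[CH:9]/[N:8]=[CH:5]\c1cccc(C#N)c1` is an open chain in which the C9-N8 bond stands between two double bonds. C7 is now a terminal methylene end, C5 is no longer a stereocentre, and the benzene ring and C9 are drawn cis across N8-C5.

In this class one molecule passes through the saddle point; level, geometries and harmonic frequencies: B3LYP-D3(BJ)/def2-SVP; an ideal gas, 298.15 K, 1 atm; barriers count from the reactant at its lowest located minimum. A Gibbs free energy of activation adds to the electronic barrier the changes in zero-point energy, thermal enthalpy and, times minus the temperature, entropy. In electronic energy 34.8 kcal/mol, in free energy 33.3 kcal/mol: this reaction's correction comes to -1.5 kcal/mol. Four in five of 329 counted reactions of the class show a correction from -2.4 kcal/mol to -1.1 kcal/mol, median -1.6 kcal/mol; here it lies inside that range. What to try on a further reaction of the class: take off 1.6 kcal/mol, allow a margin of 0.8 kcal/mol; at least four cases in five stayed inside that. For this reaction the median correction gives 33.2 kcal/mol, the computed barrier 33.3 kcal/mol: a gap of 0.1 kcal/mol, inside the margin.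

How often such an estimate holds was counted on some computed cases of the class; for further cases it may hold less often.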